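`COC(=O)[C@:6]12[C@@H](C=O)[C@H](C)[C@H:3]([CH:2]=[CH:9]1)[O:7][C:8]2=O`

C6-C8 and C3-O7: are these the bonds to be broken, and is any bond to be made? Look at the reaction as drawn: `COC(=O)[C@:6]12[C@@H](C=O)[C@H](C)[C@H:3]([CH:2]=[CH:9]1)[O:7][C:8]2=O>>COC(=O)[C:6]1=[CH:9][CH:2]=[CH:3][C@@H](C)[C@@H]1C=O.O=[C:8]=[O:7]`. As drawn, from left to right, this step is a retro-Diels-Alder loss of carbon dioxide from the bicyclic adduct of a 2-pyrone and an alkene.

What is the reactant? It is a bicycle with two bridgehead carbons, C6 and C3, joined by three bridges of two atoms each. One bridge is C9 and C2, linked by a double bond. The second is C8 and O7: C8 stands on C6, carries a carbonyl oxygen and is bonded to O7, and O7 stands on C3. The third bridge holds two saturated carbons, the one on C6 bearing a formyl group and the one on C3 bearing a methyl group. Beyond its three bridges, C6 carries a methyl ester group, and C3 carries one hydrogen.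

What has to change? C6-C8 breaks and C3-O7 breaks, and no bond forms between atoms that were apart. O7-C8 rises to a double bond, which turns that bridge and its carbonyl oxygen into carbon dioxide, `O=C=O`. C6-C9 rises to a double bond, C9-C2 drops to a single bond, and C2-C3 rises to a double bond.

And what is new in the other product, `COC(=O)C1=CC=C[C@@H](C)[C@@H]1C=O`? The bicycle has become a single six-membered ring with two conjugated double bonds.

B3LYP-D3(BJ)/def2-SVP for energies, geometries and harmonic frequencies alike, an ideal gas at 298.15 K and 1 atm; in this class one molecule passes through the saddle point, and barriers count from the reactant at its lowest located minimum. Zero-point energy, thermal enthalpy and entropy all change on the way up; the first two changes, and minus the temperature times the third, make the electronic barrier a free energy of activation. In electronic energy the barrier is 29.3 kcal/mol, in free energy 26.2 kcal/mol: this step's correction comes to -3.1 kcal/mol. One molecule keeps its translation and nearly all its rotation: the entropy term alone comes to -1.1 kcal/mol. Counted over 244 of the class's steps, the correction has a median of -3.0 kcal/mol; the middle four fifths reach from -3.5 kcal/mol to -2.6 kcal/mol; the step told here lies inside that range. Taking 3.0 kcal/mol off the electronic barrier of each of these steps gave the one in free energy to within 0.5 kcal/mol in at least four cases in five: the margin to keep. Here: 26.3 kcal/mol with the median correction, 26.2 kcal/mol by the calculation: 0.1 kcal/mol apart, inside the margin. With the geometries unchanged, a better level, ωB97M-V/def2-TZVP, gives this step an electronic barrier of 36.5 kcal/mol.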